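Bonds to make and break, by label, read off the step as drawn: `C[C:9](=[CH2:2])[N-:6][N+:4]#[C:1]c1ccc(C#N)cc1>>C[C:9]1=[N:6][N:4]=[C:1](c2ccc(C#N)cc2)[CH2:2]1`. As drawn, from left to right, this step is a 1,5-electrocyclisation of an N-vinyl nitrile imine. One bond forms: C1-C2, and it is the only new connection between atoms on the product side. No connection is gone in the drawing; the other changes are changes of drawn bond multiplicity. C9-C2 drops to a single bond. C1-N4 drops from triple to a double bond. N6-C9 rises to a double bond.

Note to self on the left side, `[CH2:2]=[C:9](C)[N-:6][N+:4]#[C:1]c1ccc(C#N)cc1`: an open chain carrying two formal charges. C2 is a terminal methylene end. C9 bears a methyl group and links to N6, the nitrogen with the formal negative charge. N6 is joined to N4, the nitrogen with the formal positive charge. C1 bears a phenyl ring with a cyano group in the para position.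

Right side, `C[C:9]1=[N:6][N:4]=[C:1](c2ccc(C#N)cc2)[CH2:2]1`: a neutral five-membered ring made of C1, N4, N6, C9 and C2, with its two nitrogens adjacent. C2 is the one ring atom that carries hydrogens, a methylene between C1 and C9.

Each reaction energy is taken between the reactant and the product, each at its lowest located minimum; the comparison is of electronic energies in the gas phase; the geometries come from B3LYP-D3(BJ)/def2-SVP and stay the same at both levels. The reaction energy of this step is -38.5 kcal/mol at B3LYP/def2-SVP, -40.5 kcal/mol at B3LYP-D3(BJ)/def2-SVP; that is a shift of -2.0 kcal/mol. Within the class, over 133 counted steps, the shift has its median at -1.5 kcal/mol; -2.1 kcal/mol to -0.7 kcal/mol holds eight of ten; this step, one of those counted, lies inside that span. Given a further step of the class, the reaction energy at B3LYP-D3(BJ)/def2-SVP is estimated as the one at B3LYP/def2-SVP less 1.5 kcal/mol; 0.8 kcal/mol is the margin (how far that span reaches from its median); such a margin covers the move from one level to the other and says nothing of the error left at the second. Applied to this step, the rule turns -38.5 kcal/mol into -40.0 kcal/mol (less 1.5 kcal/mol), against -40.5 kcal/mol at B3LYP-D3(BJ)/def2-SVP, a gap of 0.5 kcal/mol, inside the margin. With the geometries unchanged, a better level, ωB97M-V/def2-TZVP, gives this step a reaction energy of -52.6 kcal/mol.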